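`C[S@:5](=[O:9])[S:7][CH2:8]c1ccccc1`

Study notes on one thiosulfinate. S5 carries a methyl group and a double bond to O9, and it is drawn as a stereocentre; S5 also holds S7, and S7 is joined to C8, a methylene carbon that bears a phenyl ring and H8. The reaction as drawn: `C[S@:5](=[O:9])[S:7][CH2:8]c1ccccc1>>C[S:5][OH:9].c1ccc([CH:8]=[S:7])cc1`. The step drawn here, read from left to right, is a syn elimination of a thiosulfinate over five centres, giving a thiocarbonyl compound and a sulfenic acid.

The left side is a single molecule, benzyl methyl thiosulfinate, `C[S@:5](=[O:9])[S:7][CH2:8]c1ccccc1`. The right side holds two molecules. One is methanesulfenic acid, `C[S:5][OH:9]`, where S5 bears the methyl group and O9, and O9 bears the former H8. The other is thiobenzaldehyde, `[S:7]=[CH:8]c1ccccc1`, built on C8 and S7, with the phenyl ring on C8. Each product takes one of the two sulfur atoms: S5 goes with the acid, S7 with the thiocarbonyl compound. H8 passes from C8 to O9, so H8-O9 is the new bond and H8-C8 is lost. S7-S5 breaks, leaving two separate molecules. C8-S7 rises to a double bond, and S5-O9 drops to a single bond. The stereocentre at S5 is gone on the product side, where S5 has two neighbours. No atom on either side carries a formal charge.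

The geometries come from B3LYP-D3(BJ)/def2-SVP and stay the same at both levels; electronic energies in the gas phase are used throughout; reaction energies are differences between the separate, relaxed molecules of the two sides. For this step the calculation gives a reaction energy of 12.6 kcal/mol at B3LYP-D3(BJ)/def2-SVP and of 18.7 kcal/mol at ωB97M-V/def2-TZVP; the shift is +6.1 kcal/mol. For this class (83 counted steps), the shift has a median of +4.9 kcal/mol, eight of ten from +2.8 kcal/mol to +6.3 kcal/mol; this step is among those counted and lies inside that span. With a further step of this class in hand, the class's rule gives its reaction energy at ωB97M-V/def2-TZVP as the one at B3LYP-D3(BJ)/def2-SVP plus 4.9 kcal/mol, usually to within 2.1 kcal/mol (how far the span above reaches from its median); that margin is on the change of level alone. On this step: 12.6 kcal/mol plus 4.9 kcal/mol gives 17.5 kcal/mol; the value computed at ωB97M-V/def2-TZVP is 18.7 kcal/mol; 1.2 kcal/mol apart, inside the margin.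

How often such an estimate holds was counted on some computed cases of the class; for further cases it may hold less often.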